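`N#CC[C:9](CC#N)=[S+:6][O-:3].CO[C:8]#[C:5]C`

What happens to the barrier of this ring closure when I change the group on C8, and what else changes along with it?

Let us go slowly and start with the drawing. Here is the methoxy member: `N#CC[C:9](CC#N)=[S+:6][O-:3].CO[C:8]#[C:5]C>>CO[C:8]1=[C:5](C)[O:3][S:6][C:9]1(CC#N)CC#N`. One partner, `N#CC[C:9](CC#N)=[S+:6][O-:3]`, carries two cyanomethyl groups on C9, and C9 is double-bonded to S6, which bears O3. The other partner, `CO[C:8]#[C:5]C`, has a triple bond between C8 and C5, with a methyl group on C5 and the methoxy group on C8.

All four members share this arrangement. In each one C9-C8 forms and O3-C5 forms, and the reacting atoms make a ring of five atoms at the transition state. C9-S6 drops to a single bond, and the triple bond C8-C5 ends as the double bond of the product ring. Look at the product, `CO[C:8]1=[C:5](C)[O:3][S:6][C:9]1(CC#N)CC#N`: its five-membered ring holds C9, S6, O3, C5 and C8, with sulfur and oxygen side by side, and C9 keeps both cyanomethyl groups.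

What differs sits on one atom, C8, which is part of the triple bond and is the carbon that meets C9. The methyl group on C5 and the whole of the sulfur-bearing partner stay the same in all four. Beside the methoxy member stand `C[C:5]#[C:8]Br` with the bromo group on C8, `CC#Cc1ncco1` with the oxazol-2-yl group, and `CC#CC(F)F` with the difluoromethyl group.

You can sort them by the atom that touches C8. The methoxy group joins through oxygen, and the bromo group is a bromine atom itself. The other two join through carbon: the oxazol-2-yl group through the ring carbon between its nitrogen and oxygen, the difluoromethyl group through a carbon bearing two fluorines.

With these four groups in place, how high is each barrier, and which other quantities differ from member to member? For the energies we need one convention: unless something else is named, an energy here is an electronic energy at ωB97M-V/def2-TZVP on geometries from B3LYP-D3(BJ)/def2-SVP in the gas phase and a barrier is counted from the complex of the two partners.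

Now your main question. For the four groups on C8, in rising order of the barrier in electronic energy above the complex of the two partners at ωB97M-V/def2-TZVP//B3LYP-D3(BJ)/def2-SVP in the gas phase: the oxazol-2-yl member, 26.9 kcal/mol, and the difluoromethyl member, 27.1 kcal/mol, and the methoxy member, 27.5 kcal/mol, and the bromo member, 27.7 kcal/mol, about the same. Across the four, the calculation finds a range of 0.8 kcal/mol between the lowest and the highest value of the barrier in electronic energy above the complex of the two partners at ωB97M-V/def2-TZVP//B3LYP-D3(BJ)/def2-SVP in the gas phase in the series.

Let us take the other quantities one at a time. What is the reaction energy of each member? In rising order of the reaction energy in electronic energy between the minima at the two ends of the path at ωB97M-V/def2-TZVP//B3LYP-D3(BJ)/def2-SVP in the gas phase: the difluoromethyl member, -52.2 kcal/mol, and the bromo member, -51.9 kcal/mol, about the same; the methoxy member, -50.0 kcal/mol; the oxazol-2-yl member, -48.0 kcal/mol.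

Next comes the transition state itself. How far have the new bonds come there? That question needs bond orders, and the bond orders are of Wiberg's kind, in the IAO basis, at B3LYP-D3(BJ)/def2-SVP. The transition state is early in all four members. Counting by bond order, the two forming bonds have made 29% of their change in bond order on average at the transition state of the methoxy member, and the two forming bonds have made 27% of their change in bond order on average at the transition state of the bromo member. For the remaining two members, the two forming bonds have made 29% of their change in bond order on average at the transition state of the oxazol-2-yl member, and the two forming bonds have made 29% of their change in bond order on average at the transition state of the difluoromethyl member.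

Now look at the two new bonds separately, by their distances. What is the distance for the bond from C9 to the carbon bearing the varied group? In rising order of the length of C9-C8 at the transition state: the methoxy member, 2.18 Å; the difluoromethyl member, 2.24 Å; the bromo member, 2.29 Å; the oxazol-2-yl member, 2.35 Å. And what is it for O3-C5, the bond to the carbon bearing the methyl group? In rising order of the length of O3-C5 at the transition state: the oxazol-2-yl member, 2.09 Å; the difluoromethyl member, 2.17 Å; the bromo member, 2.23 Å; the methoxy member, 2.31 Å.

One question remains: how evenly do the two bonds change in each member? In rising order of the synchronicity at the transition state: the methoxy member, 0.79; the difluoromethyl member, 0.85, and the bromo member, 0.87, about the same; the oxazol-2-yl member, 0.98.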